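`c1ccc([CH:7]=[N+:5]=[N-:1])cc1.C[C:2]#[C:9]c1ccoc1`

Start with the ring of five atoms, and sketch it for yourself: C7, N5 and N1 come from one molecule, C2 and C9 from the other. Here is the reaction as drawn: `c1ccc([CH:7]=[N+:5]=[N-:1])cc1.C[C:2]#[C:9]c1ccoc1>>C[C:2]1=[C:9](c2ccoc2)[C@H:7](c2ccccc2)[N:5]=[N:1]1`. As drawn, from left to right, this step is a 1,3-dipolar cycloaddition of a diazo compound to an alkyne.

Now read the left side with me. In `[N-:1]=[N+:5]=[CH:7]c1ccccc1` you have a chain of three atoms: C7 carries a phenyl ring and one hydrogen, and it is joined to N5, which is joined to N1. N5 bears a positive formal charge and N1 a negative one. In `C[C:2]#[C:9]c1ccoc1` you find C2 and C9 joined by a triple bond; C2 carries a methyl group, and C9 carries a furan ring through one of its carbons.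

Now the right side. Two bonds form, C7-C9 and N1-C2, and these two close the ring. C7-N5 drops to a single bond. C9-C2 is triple on the left and double on the right. Both formal charges are gone on the right. The methyl group stays on C2 and the furan ring stays on C9, so in the new ring you will find the methyl-bearing carbon joined to N1 and the furan-bearing carbon joined to C7. C7 keeps its phenyl ring and its hydrogen.

You need two conventions for the walk along the path. One covers the energies: unless the sentence names something else, read every energy as electronic energy at B3LYP-D3(BJ)/def2-SVP in the gas phase and every barrier as measured from the complex of the two partners. The other covers the bonds: charges are IAO charges and bond orders are Wiberg bond orders in the IAO basis.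

Keep your eye on C7-C9 and N1-C2 on the way up the path: the point at 26% of the stretch of the path in which the bonds change has an electronic energy at B3LYP-D3(BJ)/def2-SVP in the gas phase of 22.0 kcal/mol above the complex of the two partners, with 2.37 Å for C7-C9 (bond order 0.20), 2.27 Å for N1-C2 (0.22).

How high is the pass? The calculation gives a 22.5 kcal/mol barrier above the complex of the two partners, in electronic energy at B3LYP-D3(BJ)/def2-SVP in the gas phase. Beside it stands a 24.0 kcal/mol barrier above the complex of the two partners, in electronic energy at ωB97M-V/def2-TZVP//B3LYP-D3(BJ)/def2-SVP in the gas phase.

Where does the transition state lie along the path? In the calculation, 32% of the stretch of the path in which the bonds change lies before the transition state.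

Is it early or late? Early or late is judged here by the bond orders: on average the two forming bonds have come 27% of their way at the transition state (early under 40%, late over 60%), which makes it early; the place on the way, in per cent of the stretch, is a second measure.

The path runs in one stage.

Move on to the other side of the pass and look at C7-C9 and N1-C2 again: the point at 77% of the stretch of the path in which the bonds change has an electronic energy at B3LYP-D3(BJ)/def2-SVP in the gas phase of 8.6 kcal/mol below the complex of the two partners, with 1.76 Å for C7-C9 (bond order 0.83), 1.72 Å for N1-C2 (0.84).

The path goes on beyond the point at 77% of that stretch: the energy there is still 33.0 kcal/mol above the minimum at the product end of the path. For the whole step you have a reaction energy that comes to -41.6 kcal/mol between the minima at the two ends of the path, in electronic energy at B3LYP-D3(BJ)/def2-SVP in the gas phase.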